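As drawn, the furan `Br[c:5]1[cH:3][cH:8]o[cH:4]1` carries a bromine on C5, next to the ring carbon C4, while C3 and C8 bear only hydrogen; C4 and C8 both flank the ring oxygen. The alkene partner `CC(=O)/[CH:7]=[CH:6]/Cl` has an acetyl group on C7 and a chlorine on C6. In the product `CC(=O)[C@@H:7]1[C@H:4]2O[C@H:8]([CH:3]=[C:5]2Br)[C@H:6]1Cl` the bonds C8-C6 and C4-C7 are new bonds, and the ring oxygen has become a bridge of a bicyclic skeleton. The reacting atoms form a ring of six atoms at the saddle point, and the path treated is the endo one, with the acetyl carbonyl group s-cis to the reacting C6-C7 double bond.

The forecaster reasoned that the furan would give up some of the stabilization of its ring on reacting, and it reasoned that this should limit the energy released. The forecaster thought that the bromine would weaken the four-carbon partner a little. It reasoned that the acetyl group and the chlorine should help the alkene partner react, while it thought that both halogens would also get in the way of the new bonds. From the structures one would therefore expect a barrier of middling height. The reaction energy was expected to be negative.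

A convention is needed before any value is quoted: unless something else is named, an energy here is an electronic energy at ωB97M-V/def2-TZVP on geometries from B3LYP-D3(BJ)/def2-SVP in the gas phase, and a barrier is counted from the separated molecules. For this saddle point the calculation finds a barrier of 18.3 kcal/mol in electronic energy above the separated molecules at ωB97M-V/def2-TZVP//B3LYP-D3(BJ)/def2-SVP in the gas phase. On the height of the climb, the blind forecast of 20.0 kcal/mol for the barrier in electronic energy above the separated molecules at ωB97M-V/def2-TZVP//B3LYP-D3(BJ)/def2-SVP in the gas phase lies 1.7 kcal/mol over the calculated value and counts as a hit. The product side is described by a reaction energy in electronic energy between the separate, relaxed molecules of the two sides at ωB97M-V/def2-TZVP//B3LYP-D3(BJ)/def2-SVP in the gas phase that comes to -16.2 kcal/mol. The blind forecast of -13.0 kcal/mol for the reaction energy in electronic energy between the separate, relaxed molecules of the two sides at ωB97M-V/def2-TZVP//B3LYP-D3(BJ)/def2-SVP in the gas phase lies 3.2 kcal/mol over the calculated value.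

The same saddle point can be quoted in other kinds of energy. With the vibrational ground level included one obtains a barrier of 19.4 kcal/mol in electronic energy with zero-point energy above the separated molecules at ωB97M-V/def2-TZVP//B3LYP-D3(BJ)/def2-SVP in the gas phase. The enthalpy of activation is the difference in enthalpy between the transition state and the chosen starting point, thermal contributions included. Here it appears as a barrier of 18.8 kcal/mol in enthalpy above the separated molecules at ωB97M-V/def2-TZVP//B3LYP-D3(BJ)/def2-SVP in the gas phase. The next quantity is a barrier of 32.8 kcal/mol in free energy (harmonic, 1 atm) above the separated molecules at ωB97M-V/def2-TZVP//B3LYP-D3(BJ)/def2-SVP in the gas phase. A different handling of the low modes yields a barrier of 33.6 kcal/mol in free energy (low modes after Grimme, 1 atm) above the separated molecules at ωB97M-V/def2-TZVP//B3LYP-D3(BJ)/def2-SVP in the gas phase. A change of the standard state leads to a barrier of 31.7 kcal/mol in free energy (low modes after Grimme, 1 M) above the separated molecules at ωB97M-V/def2-TZVP//B3LYP-D3(BJ)/def2-SVP in the gas phase.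

There remains the starting point of the count. The two partners form a complex, and from that zero the computed value is a barrier of 24.1 kcal/mol in electronic energy above the complex of the two partners at ωB97M-V/def2-TZVP//B3LYP-D3(BJ)/def2-SVP in the gas phase. Its counterpart in free energy is a barrier of 27.1 kcal/mol in free energy (harmonic, 1 atm) above the complex of the two partners at ωB97M-V/def2-TZVP//B3LYP-D3(BJ)/def2-SVP in the gas phase. As for the distance between the two zeros on the level of the geometries, counted from the complex of the two partners the barrier in electronic energy at B3LYP-D3(BJ)/def2-SVP in the gas phase is 7.7 kcal/mol higher than counted from the separated molecules. One caution: in a basis of this size each partner borrows the other's basis functions once the two are close, which lowers the complex and the transition state by a few kcal/mol against the separated molecules (basis-set superposition).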